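Two bonds have to be made in `O=[N+]([O-])[C:5](/[CH:4]=[CH:3]/CCCC[CH:6]=[CH2:2])=[CH2:8]>>O=[N+]([O-])[C:5]1=[CH:4][C@H:3]2CCCC[C@H:6]2[CH2:2][CH2:8]1`: C3-C6 and C8-C2. As drawn, from left to right, this step is an intramolecular Diels-Alder reaction. Three drawn double bonds change as well: C3-C4, C5-C8 and C6-C2 each drop to a single bond, and C4-C5 rises to a double bond. The nitro group sits on C5, and a chain of four methylene groups ties C3 to C6.

What has to be known? Do the two new bonds arise in a single passage, or does an intermediate lie between the ends of the path? How far apart are the reacting carbons at the saddle point, where does that point lie between reactant and product, and how high is it?

Take the path itself: the path runs in one stage. The saddle point carries a single imaginary frequency of 419i cm-1. The optimised structure has lengths of 2.43 Å for C3-C6 and 2.21 Å for C8-C2 at the transition state. A sceptic wants a yardstick for those distances, and the product end supplies it: a C3-C6 distance of 1.56 Å at the product end of the path and a C8-C2 distance of 1.55 Å.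

What do these distances amount to in terms of bonding? By bond order is meant the Wiberg bond order in the IAO basis, by charge the IAO charge, at B3LYP-D3(BJ)/def2-SVP. The bond order of C8-C2 at the transition state, 0.36, is larger than that of C3-C6, 0.24. On average the two forming bonds stand at 31% of their change in bond order at the transition state, and the calculation reports a synchronicity of 0.82 at the transition state. Where does that place the saddle point between reactant and product? This is an early transition state.

Does charge gather on C8 or C2 on the way to the saddle point? The calculation places a charge of -0.26 e on C8 at the reactant end of the path and a charge of -0.24 e on C8 at the transition state. Beside these stand a charge of -0.30 e on C2 at the reactant end of the path and a charge of -0.28 e on C2 at the transition state.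

What remains is the price of the passage and the place where it ends. Unless something else is named, an energy here is an enthalpy at ωB97X-D/def2-TZVP on geometries from B3LYP-D3(BJ)/def2-SVP in the gas phase and a barrier is counted from the minimum at the reactant end of the path. The climb comes out as a barrier of 16.9 kcal/mol at ωB97X-D/def2-TZVP//B3LYP-D3(BJ)/def2-SVP in the gas phase, in enthalpy, above the minimum at the reactant end of the path. The step ends with a reaction energy of -42.9 kcal/mol at ωB97X-D/def2-TZVP//B3LYP-D3(BJ)/def2-SVP in the gas phase, in enthalpy, between the minima at the two ends of the path.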